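Look first at what sits on the reacting atoms in `C[N-:7][N+:1]#[C:8]c1cccc(C#N)c1.C[N:5]=[CH2:3]>>C[N:7]1[N:1]=[C:8](c2cccc(C#N)c2)[N:5](C)[CH2:3]1`. N7 carries a methyl group and the formal negative charge, N1 carries the formal positive charge, and C8 carries a benzene ring with a cyano group in the meta position. In the second partner, N5 carries a methyl group and C3 is a bare methylene end. Two new bonds must form, C8-N5 and N7-C3, and a ring of five atoms closes. N5-C3 drops to a single bond, and N1-C8 drops from a triple to a double bond. As drawn, from left to right, this step is a 1,3-dipolar cycloaddition of a nitrile imine to an imine.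

Before I plan around a step like this, I want some plain answers. How high is its barrier? What number do I get with each kind of energy? And how does that number move when the same structures go to another level?

What follows is electronic energy at ωB97M-V/def2-TZVP on geometries from B3LYP-D3(BJ)/def2-SVP in the gas phase, with each barrier counted from the complex of the two partners, wherever nothing else is named. On that basis, the calculation gives the step an 8.0 kcal/mol barrier at ωB97M-V/def2-TZVP//B3LYP-D3(BJ)/def2-SVP in the gas phase, in electronic energy, above the complex of the two partners.

Now go through the kinds of energy one at a time. Zero-point energy is the vibrational energy that a molecule keeps even at absolute zero. With that term included, the step shows an 8.3 kcal/mol barrier at ωB97M-V/def2-TZVP//B3LYP-D3(BJ)/def2-SVP in the gas phase, in electronic energy with zero-point energy, above the complex of the two partners. Enthalpy gives a 7.2 kcal/mol barrier at ωB97M-V/def2-TZVP//B3LYP-D3(BJ)/def2-SVP in the gas phase, in enthalpy, above the complex of the two partners. Free energy gives an 11.6 kcal/mol barrier at ωB97M-V/def2-TZVP//B3LYP-D3(BJ)/def2-SVP in the gas phase, in free energy (harmonic, 1 atm), above the complex of the two partners. Treating the low modes differently gives a 10.1 kcal/mol barrier at ωB97M-V/def2-TZVP//B3LYP-D3(BJ)/def2-SVP in the gas phase, in free energy (low modes after Grimme, 1 atm), above the complex of the two partners. Changing the standard state gives an 11.6 kcal/mol barrier at ωB97M-V/def2-TZVP//B3LYP-D3(BJ)/def2-SVP in the gas phase, in free energy (harmonic, 1 M), above the complex of the two partners. With both changes made, the step shows a 10.1 kcal/mol barrier at ωB97M-V/def2-TZVP//B3LYP-D3(BJ)/def2-SVP in the gas phase, in free energy (low modes after Grimme, 1 M), above the complex of the two partners.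

Next, keep the structures and change the level. With the saddle point and the minima on both sides kept as optimised at B3LYP-D3(BJ)/def2-SVP, the barrier in electronic energy above the complex of the two partners in the gas phase comes to 6.1 kcal/mol at B3LYP-D3(BJ)/def2-SVP, 5.5 kcal/mol at B3LYP-D3(BJ)/6-31G(d), 8.5 kcal/mol at ωB97X-D/6-311+G(d,p) and 8.0 kcal/mol at ωB97M-V/def2-TZVP. Set against the geometry's own level, going from B3LYP-D3(BJ)/def2-SVP to B3LYP-D3(BJ)/6-31G(d)//B3LYP-D3(BJ)/def2-SVP, in electronic energy in the gas phase, moves the barrier, counted from the complex of the two partners, by 0.6 kcal/mol: the two values count as about the same. Next, going from B3LYP-D3(BJ)/def2-SVP to ωB97X-D/6-311+G(d,p)//B3LYP-D3(BJ)/def2-SVP, in electronic energy in the gas phase, raises the barrier, counted from the complex of the two partners, by 2.4 kcal/mol.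

Where does all this lead? The path ends in the ring of `CN1CN(C)C(c2cccc(C#N)c2)=N1`. The step shows a reaction energy of -54.4 kcal/mol at B3LYP-D3(BJ)/def2-SVP in the gas phase, in electronic energy, between the minima at the two ends of the path. The path has a reaction energy of -61.8 kcal/mol at ωB97M-V/def2-TZVP//B3LYP-D3(BJ)/def2-SVP in the gas phase, in electronic energy, between the minima at the two ends of the path.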